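Begin at the reactant end of the path, before any bond has started to change, with the reaction as drawn: `CCC/[C:7](C)=[S+:1]/[O-:3].FC(F)[C:2]#[CH:8]>>CCC[C@@:7]1(C)[S:1][O:3][C:2](C(F)F)=[CH:8]1`. The step drawn here, read from left to right, is a 1,3-dipolar cycloaddition of a sulfine (a thiocarbonyl oxide) to an alkyne.

What do you have at this end of the path? On the left stands the sulfine `CCC/[C:7](C)=[S+:1]/[O-:3]`. Its carbon, C7, bears a propyl group and a methyl group and is drawn with a double bond to S1. S1 in turn carries O3. The formal charges sit on those two atoms: plus on S1, minus on O3. The partner is the alkyne `[CH:8]#[C:2]C(F)F`. Its triple bond joins C2 and C8. C2 bears the difluoromethyl group, a carbon with two fluorines and a hydrogen on it. C8 is the end of the chain and bears one hydrogen.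

Now, which atoms meet? Read the labels across the arrow. The new bond C7-C8 forms, and the new bond O3-C2 forms. You count two bonds that form, and none that breaks. Notice what this does to the sulfine: its two outer atoms, C7 and O3, take the new partners, and S1, in the middle, takes none.

And the old bonds? C7-S1 drops to a single bond. C8-C2 drops from a triple to a double bond. S1-O3 is drawn as a single bond on both sides of the arrow, and the formal charges on S1 and O3 are gone from the drawn product.

Which end of the alkyne goes where? The carbon with the hydrogen, C8, ends up on C7, the carbon with the propyl and methyl groups. The carbon with the difluoromethyl group, C2, ends up on the oxygen, O3.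

What does the product look like, then? It is `CCC[C@:7]1(C)[CH:8]=[C:2](C(F)F)[O:3][S:1]1`. C7 now has four different neighbours: the propyl group, the methyl group, S1 and C8. It is drawn with a defined configuration. C2 holds the difluoromethyl group and O3, and C8 keeps its hydrogen.

At the saddle point the reacting atoms form a ring of five atoms: C7, C8, C2, O3 and S1.

A bond's progress is the share made of its change in Wiberg bond order from end to end of the path; the energies, electronic, in the gas phase, at B3LYP-D3(BJ)/def2-SVP, count from the complex of the two partners. 20.2 kcal/mol is the barrier, -55.3 kcal/mol the reaction energy. The saddle point in numbers: C7-C8 2.20 Å (bond order 0.34) and O3-C2 2.18 Å (bond order 0.27). On the mean the two forming bonds have come 30% of their way at the saddle point; the 405 steps of its class computed alike show a median of 30%, eight of ten between 28% and 31%: this step lies at that median. Cut in two at their median reaction energy, -57.5 kcal/mol, these steps stand so: the more downhill half has its saddle points at a median of 29%, the other half at 30%: within a point of each other: in this class the two halves do not part; this step is of the less downhill half. Three classes, computed alike and ordered by their median reaction energies, each with that median and, behind it, the median of how far the bonds have come at its saddle points: this step's own class, 405 steps: -57.5 kcal/mol, 30%; 43 steps of the kind a retro-Diels-Alder loss of an alkene from a bicyclooctadiene to an arene: -10.3 kcal/mol, 50%; 158 steps of the kind a loss of carbon monoxide from a furan-2,3-dione to an alpha-oxoketene: +18.8 kcal/mol, 69%. A next step of this step's class has 2 points to allow for around the class's median: eight of ten or more of its steps keep within that. The def2-SVP basis is too small for the bonds of oxidised sulfur. With the geometries unchanged, a better level, ωB97M-V/def2-TZVP, gives this step a barrier of 25.8 kcal/mol and a reaction energy of -47.6 kcal/mol. At ωB97M-V/def2-TZVP the median reaction energy for this step's class would be about -50 kcal/mol in place of -57.5 kcal/mol.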